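`O=[S@@:6](c1ccccc1)[O:7][CH2:2][CH:3]=[CH2:1]`

A new bond C1-S6 has to be made and the bond C2-O7 has to be broken. The reaction as drawn is `O=[S@@:6](c1ccccc1)[O:7][CH2:2][CH:3]=[CH2:1]>>O=[S@:6](c1ccccc1)([CH2:1][CH:3]=[CH2:2])=[O:7]`. As drawn, from left to right, this step is a [2,3] rearrangement of an allyl sulfinate to an allyl sulfone.

In the left-hand structure, S6 carries the phenyl ring, a doubly bonded oxygen atom and O7, and O7 is joined to C2 of the allyl chain. Along that chain C2 is bonded to C3, and C3 is doubly bonded to the terminal methylene carbon C1. In the right-hand structure, the chain is joined to S6 through C1, so the allyl chain is attached by its other end. The drawing shows further changes of bond type: O7-S6 rises to a double bond, C3-C2 rises to a double bond, and C1-C3 drops to a single bond. The phenyl ring and the other oxygen atom stand on S6 in both structures, and S6 has three neighbours on the left and four on the right. At the transition state the reacting atoms S6, O7, C2, C3 and C1 form a ring of five atoms. The drawings fix these connections and leave the course of the change open.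

What follows is electronic energy at B3LYP-D3(BJ)/def2-SVP in the gas phase wherever nothing else is named, with each barrier counted from the minimum at the reactant end of the path. Bond orders are Wiberg bond orders in the IAO basis. The path has a single stage.

The atoms to watch are C1 and S6 on one side and C2 and O7 on the other. At 2% of the stretch of the path in which the bonds change the electronic energy at B3LYP-D3(BJ)/def2-SVP in the gas phase is 17.6 kcal/mol above the minimum at the reactant end of the path, with C1-S6 at 2.70 Å (bond order 0.04), C2-O7 at 1.52 Å (0.87).

Where does the transition state lie? The transition state comes at 36% of the stretch of the path in which the bonds change. How high is the barrier at that point? The calculation finds a barrier in electronic energy above the minimum at the reactant end of the path at B3LYP-D3(BJ)/def2-SVP in the gas phase that comes to 33.5 kcal/mol. The same saddle point carries a barrier in electronic energy above the minimum at the reactant end of the path at ωB97M-V/def2-TZVP//B3LYP-D3(BJ)/def2-SVP in the gas phase that comes to 34.9 kcal/mol.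

Which of the bonds C1-S6 and C2-O7 has come further at the transition state? At the transition state, C2-O7 is further along than C1-S6. Do these two bonds change together or one after the other? Along the path C1-S6 lags behind C2-O7. In the calculation, C2-O7 is half changed at 30% of the stretch of the path in which the bonds change, and C1-S6 is half changed at 55% of that stretch.

Attention returns to the atoms C1, S6, C2 and O7. At 100% of the stretch of the path in which the bonds change the electronic energy at B3LYP-D3(BJ)/def2-SVP in the gas phase is 12.5 kcal/mol above the minimum at the reactant end of the path, with C1-S6 at 1.95 Å (bond order 0.68), C2-O7 at 2.66 Å (0.03).

The point at 100% of that stretch is not the path's end: its energy stands 11.2 kcal/mol above the minimum at the product end of the path. The step has a reaction energy of 1.3 kcal/mol in electronic energy between the minima at the two ends of the path at B3LYP-D3(BJ)/def2-SVP in the gas phase. Oxidised sulfur needs a larger basis than def2-SVP. This step's reaction energy is better taken from ωB97M-V/def2-TZVP, which on the same geometries gives -12.5 kcal/mol. In electronic energy the step is therefore downhill, not uphill.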